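`C=CC[N+:7](=[CH2:8])[O-:9].C/[CH:6]=[CH:4]/CO>>C=CC[N:7]1[CH2:8][C@@H:4](CO)[C@H:6](C)[O:9]1`

`C=CC[N+:7](=[CH2:8])[O-:9].CO/[CH:4]=[CH:6]/C>>C=CC[N:7]1[CH2:8][C@H:4](OC)[C@@H:6](C)[O:9]1`

Each of the two reactions drawn here, read from left to right, is a 1,3-dipolar cycloaddition of a nitrone to an alkene.

The single change between the two structures is the group on C4 of the alkene. In the hydroxymethyl member, C4 carries a hydroxymethyl group, joined through its carbon; in the methoxy member, C4 carries a methoxy group, joined through its oxygen. The nitrone is the same molecule in both reactions: N7 bears a formal positive charge, an allyl group, a double bond to the methylene carbon C8, and the formally negative oxygen O9. Each alkene is a trans alkene with its double bond between C4 and C6, and C6 carries a methyl group. In both reactions, the new bond C8-C4 forms and the new bond O9-C6 forms. C8-N7 drops to a single bond, and C4-C6 drops to a single bond. No bond breaks as drawn. The changed group stands directly on C4, an atom that gains a bond. Each product is a neutral five-membered ring containing N7, C8, C4, C6 and O9, with the allyl group still on N7 and its double bond untouched.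

Two barriers that lie 1.0 kcal/mol or less apart count as too close to call; one set of geometries, from the gas phase, serves both media; the barriers are given in electronic energy, all of them at B3LYP-D3(BJ)/def2-SVP; either member's barrier starts from the separated molecules. In the gas phase, the hydroxymethyl member has a barrier of 4.6 kcal/mol and the methoxy member one of 9.2 kcal/mol; the gap is 4.6 kcal/mol, and the lower barrier is the hydroxymethyl member's. In a conductor-like polarizable continuum model of toluene one finds a barrier of 6.9 kcal/mol for the hydroxymethyl member and of 10.9 kcal/mol for the methoxy member: the hydroxymethyl member has the lower barrier, by 4.0 kcal/mol. From the gas phase to the conductor-like model of toluene the hydroxymethyl member's barrier moves by +2.3 kcal/mol and the methoxy member's by +1.7 kcal/mol; the methoxy member's barrier less the hydroxymethyl member's makes a gap of +4.6 kcal/mol before the change and of +4.0 kcal/mol after, a move of 0.6 kcal/mol. Taking the counted pairs of the class together, 348 pairs of 443 reactions, 1.7 kcal/mol is the median size of a barrier's move and 0.3 kcal/mol that of a gap's; eight of ten gaps move by 0.5 kcal/mol or less; where the gap is called in the gas phase, in 252 pairs, the order holds in the conductor-like model of toluene in 236, turns in none and is too close to call in 16; this pair is among those counted. Should a further pair of this class come up, take the gap in the gas phase as the estimate of the gap in the conductor-like model of toluene, usually to within 0.5 kcal/mol; the barriers themselves move at least twice as far: 1.7 kcal/mol in the median against 0.3 kcal/mol; these numbers leave aside how near the continuum model comes to the truth. Here the gap moves by 0.6 kcal/mol, which is beyond the allowance of 0.5 kcal/mol; and the order stands: the lower barrier is the hydroxymethyl member's in the gas phase and in the conductor-like model of toluene.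

How often such an estimate holds was counted on some computed cases of the class; for further cases it may hold less often.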